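`CC(C)c1cnc[c:8]([N:5]=[N+:7]=[N-:1])[n:3]1`

Let us start with what the drawing gives us. The reactant has a ring of six atoms, two of them nitrogen. C8 carries the azide group, a chain of N5, N7 and N1 with a formal positive charge on N7 and a formal negative charge on N1. The ring nitrogen N3 is bonded directly to C8, and on its other side N3 has the ring carbon that bears the isopropyl group.

Here is the step as drawn: `CC(C)c1cnc[c:8]([N:5]=[N+:7]=[N-:1])[n:3]1>>CC(C)c1cnc[c:8]2[n:5][n:7][n:1][n:3]12`

As drawn, from left to right, this step is an azide-tetrazole ring closure.

Reading across the arrow, N3-N1 forms. That new bond closes a ring made of C8, N5, N7, N1 and N3, fused to the original ring along C8 and N3.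

The saddle point and the minima on both sides were optimised at B3LYP-D3(BJ)/def2-SVP, and every other level is a single point on those structures. So we have two questions for the board. How high is the barrier at each level? And what does each level make of the energy between reactant and product?

We fix the convention for the board: unless something else is named, barriers are counted from the reactant at its lowest located minimum and given in electronic energy, in the gas phase, at B3LYP-D3(BJ)/def2-SVP.

We begin with the shifts, taking a change of basis set ahead of a change of functional. Going from B3LYP-D3(BJ)/def2-SVP to B3LYP-D3(BJ)/6-31G(d)//B3LYP-D3(BJ)/def2-SVP, in electronic energy in the gas phase, lowers the barrier, counted from the reactant at its lowest located minimum, by 3.2 kcal/mol. We stay with that basis set and take the next name on the board, and going from B3LYP-D3(BJ)/def2-SVP to B3LYP/6-31G(d)//B3LYP-D3(BJ)/def2-SVP, in electronic energy in the gas phase, lowers the barrier, counted from the reactant at its lowest located minimum, by 2.0 kcal/mol. Then we change functional and basis set in one move, and going from B3LYP-D3(BJ)/def2-SVP to M06-2X/6-311+G(d,p)//B3LYP-D3(BJ)/def2-SVP, in electronic energy in the gas phase, raises the barrier, counted from the reactant at its lowest located minimum, by 1.6 kcal/mol.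

Now we write down the barriers themselves, in the same order. Our starting entry is a barrier of 20.5 kcal/mol at B3LYP-D3(BJ)/def2-SVP in the gas phase, in electronic energy, above the reactant at its lowest located minimum. The next entry is a barrier of 17.3 kcal/mol at B3LYP-D3(BJ)/6-31G(d)//B3LYP-D3(BJ)/def2-SVP in the gas phase, in electronic energy, above the reactant at its lowest located minimum. Then comes a barrier of 18.5 kcal/mol at B3LYP/6-31G(d)//B3LYP-D3(BJ)/def2-SVP in the gas phase, in electronic energy, above the reactant at its lowest located minimum. The last entry in this column is a barrier of 22.1 kcal/mol at M06-2X/6-311+G(d,p)//B3LYP-D3(BJ)/def2-SVP in the gas phase, in electronic energy, above the reactant at its lowest located minimum.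

That leaves the second question, and a new column for the two ends of the step. At the top we write a 1.8 kcal/mol reaction energy at B3LYP-D3(BJ)/def2-SVP in the gas phase, in electronic energy, between the reactant and the product, each at its lowest located minimum. Beneath it goes a -2.0 kcal/mol reaction energy at B3LYP-D3(BJ)/6-31G(d)//B3LYP-D3(BJ)/def2-SVP in the gas phase, in electronic energy, between the reactant and the product, each at its lowest located minimum. Then comes a -0.5 kcal/mol reaction energy at B3LYP/6-31G(d)//B3LYP-D3(BJ)/def2-SVP in the gas phase, in electronic energy, between the reactant and the product, each at its lowest located minimum. The column closes with a -2.1 kcal/mol reaction energy at M06-2X/6-311+G(d,p)//B3LYP-D3(BJ)/def2-SVP in the gas phase, in electronic energy, between the reactant and the product, each at its lowest located minimum.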